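Question: in `CC(C)Cc1ccc[c:9](-[c:8]2[n:1][o:2][c:6](=O)[o:5]2)c1>>CC(C)Cc1ccc[c:9]([N:1]=[C:8]=[O:5])c1.O=[C:6]=[O:2]`, which bonds have to be made and broken, and what stands at the reacting atoms?

The step drawn here, read from left to right, is a loss of carbon dioxide from a dioxazolone to an isocyanate (the Lossen type).

The labels name the bonds: C9-N1 forms, and C9-C8, N1-O2 and C6-O5 break. In the same step, C8-O5 rises to a double bond and O2-C6 rises to a double bond.

The reactant, `CC(C)Cc1ccc[c:9](-[c:8]2[n:1][o:2][c:6](=O)[o:5]2)c1`, is a benzene ring with two substituents in a meta relation: an isobutyl group and a five-membered ring of two carbons, two oxygens and one nitrogen. That ring also carries a carbonyl oxygen outside it. C8 is the ring carbon joined to the benzene carbon C9, and it is also bonded to N1 and O5. N1 is bonded to O2, and O2 to C6. C6 closes the ring through O5 and bears the carbonyl oxygen, which has no label. N1 has no substituent beyond its two ring neighbours, and C9 bears no hydrogen.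

Two molecules stand on the product side. The first, `CC(C)Cc1ccc[c:9]([N:1]=[C:8]=[O:5])c1`, is the aryl isocyanate, with the isobutyl group still meta to C9. C9 passes from C8 to N1, and it now carries the isocyanate group, whose nitrogen is N1, whose carbon is C8 and whose oxygen is O5. The second, `O=[C:6]=[O:2]`, is carbon dioxide, with C6 between O2 and the unlabelled oxygen.

Reaction energies are differences between the separate, relaxed molecules of the two sides; electronic energies in the gas phase are used throughout; one set of geometries, optimised at B3LYP-D3(BJ)/def2-SVP, serves both levels.

For this step the calculation gives a reaction energy of -39.2 kcal/mol at M06-2X/def2-TZVP and of -37.6 kcal/mol at ωB97M-V/def2-TZVP; that is a shift of +1.6 kcal/mol.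

Within the class, over 256 counted steps, the median shift is +1.6 kcal/mol and eight of ten fall between +1.4 kcal/mol and +1.9 kcal/mol; among those counted, this step lies inside that span.

On a further step of the class, its reaction energy at M06-2X/def2-TZVP plus 1.6 kcal/mol stands for the one at ωB97M-V/def2-TZVP, allowing 0.3 kcal/mol, that span's farthest reach from its median; that margin is on the change of level alone.

Worked on this step, -39.2 kcal/mol plus 1.6 kcal/mol makes -37.6 kcal/mol: the value at ωB97M-V/def2-TZVP, to the tenth.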